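`[Pd+:4]([c:1]1c([nH]c(=O)n([C@@H]2S[C@@H](O)[C@@H]([C@@H]2O)O)c1)=O)(<-[P:6](C(C)(C)C)(c1ccccc1-c1ccccc1)C(C)(C)C)<-[OH:3][B-:5](O)([c:2]1ccc(cc1)F)O`

Next to Pd4 I find C1 of a uracil ring, P6 of a phosphine and O3 of a boronate. I write the whole step out first: `[Pd+:4]([c:1]1c([nH]c(=O)n([C@@H]2S[C@@H](O)[C@@H]([C@@H]2O)O)c1)=O)(<-[P:6](C(C)(C)C)(c1ccccc1-c1ccccc1)C(C)(C)C)<-[OH:3][B-:5](O)([c:2]1ccc(cc1)F)O>>[Pd:4]([c:2]1ccc(cc1)F)(<-[OH:3][B:5](O)O)(<-[P:6](c1c(-c2ccccc2)cccc1)(C(C)(C)C)C(C)(C)C)[c:1]1cn(c(=O)[nH]c1=O)[C@H]1[C@H]([C@H]([C@@H](S1)O)O)O`. Energies and geometries were taken from a neural network potential, OrbMol v2. I start with the uracil. Its ring nitrogen carries a sugar ring with sulfur in it and hydroxyl groups around it. The uracil sits on the metal through C1, and it sits there on both sides of the arrow. The phosphine is biphenylyl di-tert-butylphosphine, bound through P6. Now I look at boron. B5 holds hydroxyl groups, the oxygen O3, and C2 of a para-fluorophenyl ring. It carries the negative charge on the left, and palladium carries the positive one. On the right, both charges are gone. B5 holds only oxygens, and O3 still sits on Pd4. The fluorophenyl ring is the group that moves. The change drawn is a transmetalation from boron to palladium. Pd4-C2 forms and C2-B5 breaks. This is a single step of the cycle, from a complex taken as already formed.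

The drawing leaves several things open, and I take them in turn. Does C2 feel the metal before the new bond exists? C2 already touches Pd4 at the start, though the drawing shows no bond between the two. How do the groups stand around the metal at the crucial moment? Around Pd4, C2 faces P6 and O3 faces C1 at the top. How far has the transfer gone at the top? At the outset Pd4-C2 is 2.38 Å, at the top 2.17 Å, at the finish 2.01 Å. C2-B5 goes from 1.65 Å at the outset to 1.99 Å at the top. What does the oxygen link to boron do meanwhile? At the top B5-O3 measures 1.46 Å; it is 1.54 Å at the outset and 1.39 Å at the finish. How far has boron gone toward the trigonal shape of the right side? At the top the sum of the three oxygen-boron-oxygen angles at B5 comes to 342°; it is 330° at the outset and 360° at the finish. Does the phosphine hold its place as the aryl group arrives? Pd4-P6 runs from 2.31 Å at the outset to 2.37 Å at the top and to 2.50 Å at the finish. And does the uracil carbon take part? At the outset Pd4-C1 is 2.00 Å, at the top 2.01 Å, at the finish 2.01 Å.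

That settles the shape, and I turn to the cost. The potential approximates ωB97M-V with def2-TZVPD. I keep that in mind as I read the energies. Gas-phase electronic energy is meant, measured from the starting minimum. The path crosses a saddle point 10.3 kcal/mol above the start. The path began from a single initial conformer. Past the top, I reach the product. The step ends 7.4 kcal/mol below its start. From there I read a return barrier of 17.7 kcal/mol.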